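Next to the moving bond sit a carbonyl oxygen, a ring nitrogen with its two ring methylene groups, and one carbon on the acyl side; which of your two amides, then, has the higher barrier? Begin with `C1[CH2:7][N:1]([CH2:6][C@@]1(c1ccc(C(F)(C(F)(F)F)C(F)(F)F)cc1)S(=O)(=O)c1ccc(cc1)F)[C:5](=[O:2])[C@:3]12OC[C@](C(=O)O)(C[CH2:4]1)CC2`, case A, where C5 carries O2 and N1, and N1 belongs to a pyrrolidine ring through C6 and C7. On the acyl side, C3 is a bridgehead of a bicyclic cage, bonded to a ring oxygen, to C4 and to another ring methylene group. Now take `c1(-c2cc(c(cc2)F)F)n[nH]c2c1[CH2:11][N:12]([C:8]([C@@H:9](N)CO)=[O:10])[CH2:13]C2`, case B, where C8 carries O10 and N12. Here N12 belongs to a tetrahydropyridine ring fused to a pyrazole: C11 leads straight to a pyrazole carbon, and C13 leads to a further methylene group. On the acyl side, C9 bears an amino group, a hydroxymethyl group and a hydrogen. Each shows a rotation around the bond from carbon to nitrogen of a tertiary amide. Both drawings share the carbonyl and the pair of ring methylene groups on nitrogen; they part in the ring around that nitrogen and in the acyl carbon, a cage bridgehead in one and an open-chain carbon in the other. The origin of structures and energies is OrbMol v2, which is a neural network potential. Take case A first. The measure is gas-phase electronic energy, from the starting form. The turn costs a barrier of 17.4 kcal/mol for case A. A single starting conformer stands behind each barrier. Counted from the start, the final form of case A is 5.5 kcal/mol higher. The same saddle point gives 11.9 kcal/mol for the reverse step of case A. Now follow the atoms around the moving bond. The side of O2 of case A is held by C6 before the turn and by C7 after the turn. The torsion angle O2-C5-N1-C7 of case A reads 52° at the saddle point, against about -165° before the turn and about -5° after the turn. At the saddle point C6 and C7 of case A straddle the carbonyl plane and lean toward O2. Next, read the bond itself and then the nitrogen. C5-N1 of case A is 1.36 Å before the turn, 1.43 Å at the saddle point and 1.37 Å after the turn. The total of the bond angles around N1 of case A is 354° before the turn, about 330° at the transition state and 359° after the turn. Finally, look across C5 toward the cage. The torsion C4-C3-C5-O2 of case A goes from about 85° before the turn to 124° in the transition structure and to about -130° after the turn. The group joined through C3-C5 of case A turns as well. The potential stands in for ωB97M-V in def2-TZVPD. Case B gets the same reading. C11 and C13 of case B trade places: C11 is on the side of O10 before the turn, C13 after the turn. C8-N12 of case B moves from 1.37 Å through 1.44 Å at the saddle point to 1.37 Å. The group joined through C9-C8 of case B turns as well. Its energy profile shows a climb of 12.2 kcal/mol to the saddle point for case B, and the step of case B ends 2.3 kcal/mol above its start. Each molecule has one computed transition state here, and others may exist. Now set the two climbs side by side to answer you. Case A has the higher barrier, 5.2 kcal/mol above that of case B. Read that gap with the whole of each drawing in view. These molecules differ in more than the groups next to the axis.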